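`Clc1cccc([C:6]#[N+:7][O-:4])c1.C[C:5]1=[CH:2]C1`

Reading the drawing, reacting atoms one by one. C6 carries an aryl group: a benzene ring with a chlorine meta to the point where C6 is attached. The other neighbour of C6 is N7, and N7 is joined to O4; neither N7 nor O4 carries a substituent. C5 carries a methyl group and a ring methylene carbon. C2, its partner across the double bond, carries one hydrogen and that same methylene carbon.

Now the molecules, for later me. The first is `Clc1cccc([C:6]#[N+:7][O-:4])c1`: the chain C6, N7, O4 hangs off the aryl ring, with a triple bond between C6 and N7, a formal plus on N7 and a formal minus on O4. The second is `C[C:5]1=[CH:2]C1`: a ring of three carbons with one methyl group and the double bond inside the ring. The unlabelled methylene carbon closes that ring and stands in none of the bond changes.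

The whole step as drawn is `Clc1cccc([C:6]#[N+:7][O-:4])c1.C[C:5]1=[CH:2]C1>>C[C@@:5]12C[C@@H:2]1[O:4][N:7]=[C:6]2c1cccc(Cl)c1`. Two bonds form: C6-C5 at the methyl-bearing carbon, and O4-C2 at the carbon with the hydrogen. In the same step, C5-C2 drops to a single bond and C6-N7 drops to a double bond. At the transition state, the reacting atoms form a ring of five atoms.

The product is `C[C@@:5]12C[C@@H:2]1[O:4][N:7]=[C:6]2c1cccc(Cl)c1`, a neutral bicycle with no formal charges. Its five-membered ring runs C6, N7, O4, C2, C5, and its three-membered ring is still there, sharing an edge with the new ring. The methyl group stays on C5, which now has four carbon neighbours. The hydrogen stays on C2, which now also carries O4. The methylene carbon bridges C5 and C2 as before. The aryl group stays on C6, with its chlorine still meta, and C6 is now doubly bonded to N7.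

A card of this reaction's class is counted over 54 reactions that we have computed ourselves, each with a path that joins its two ends; each is, as drawn, a 1,3-dipolar cycloaddition of a nitrile oxide to an alkene; all of them pair a nitrile oxide with a cyclopropene. A barrier counts from the separated molecules; all energies are electronic, at ωB97M-V/def2-TZVP//B3LYP-D3(BJ)/def2-SVP in the gas phase. The card's barriers have a median of 9.7 kcal/mol; eight of ten lie between 8.6 kcal/mol and 12.7 kcal/mol. How far such an estimate carries, the members show: left out in turn and given the median of the others, they are missed by 1.4 kcal/mol on the mean; for 70% of them the estimate lies within two kcal/mol. Made without this reaction, the estimate is 9.7 kcal/mol. The calculation gives a barrier of 11.7 kcal/mol. That lies inside the span of the card's middle eight tenths. The estimate is 2.0 kcal/mol too low; this miss is larger than the card's mean error, 1.4 kcal/mol. At the saddle point, C6-C5 measures 2.26 Å to 2.31 Å in eight of ten of the card's reactions, 2.28 Å by the card's estimate and 2.30 Å in the calculation; O4-C2 measures 2.35 Å to 2.52 Å in eight of ten of the card's reactions, 2.43 Å by the card's estimate and 2.37 Å in the calculation. As judged by how far its bonds have changed, the saddle point is early.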